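Start with what you can read off the drawing: `c1(-c2[c:6]c(N(C[CH:9]=[CH2:4])C(=O)C)ncc2)n(-c2cc3ccccc3cc2)c(=O)[nH]n1>>c1cc2c(cc(cc2)-n2c([nH]nc2-c2[c:6]3[CH2:4][CH:9]CN(C(=O)C)c3ncc2)=O)cc1`. What sits around the reacting atoms? On the left, C6 is the radical carbon of the pyridine ring. Its two neighbours in that ring are the carbon bearing the nitrogen, with its acetyl and allyl groups, and the carbon bearing the triazolone. C4 is the terminal methylene of the allyl group, and C9 is the inner alkene carbon next to it. Which bonds change? On the right, C4-C6 forms and C4-C9 becomes a single bond, and C9 carries the radical.

What happens here is a closure of a six-membered ring by an aryl radical at an allyl group.

What would you expect from the structures alone? The forecaster judged the aryl radical very reactive and the addition strongly exothermic. That should make the transition state early, with a long forming bond and little distortion of the alkene. The forecaster argued that the tether would add some cost, because the allyl arm would have to rotate to bring C4 near the radical orbital. The triazolone should twist aside and add little.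

Now look at the computed structures. In the reactant you see C4-C9 measuring 1.32 Å at the path's reactant end. The saddle point has C4-C6 of length 2.30 Å in the transition state, alongside C4-C9 measuring 1.35 Å at the saddle point. The product shows C4-C6 measuring 1.51 Å at the product end, alongside C4-C9 measuring 1.49 Å at the product end of the path. On the forming bond: the blind guess of 2.30 Å for C4-C6 in the transition state turned out right to the printed digit.

How high is the climb? For the energies, note that gas-phase electronic energy is meant, measured from the reactant-side minimum. Behind energies and coordinates stands a neural network potential, OrbMol v2. The closure faces a 12.6 kcal/mol barrier. The blind guess of 7.5 kcal/mol for the barrier proved 5.1 kcal/mol too low. And where does the step finish? The calculation assigns it a -29.8 kcal/mol reaction energy, from one end of the path to the other. The barrier belongs to a single initial conformer. The potential imitates ωB97M-V/def2-TZVPD.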